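Which bonds change in the step `N#CC[N:8]=[N+:4]=[N-:5].C[C:9]1=[CH:3]C1>>C[C@:9]12C[C@H:3]1[N:8](CC#N)[N:4]=[N:5]2`, and what barrier does the calculation give for it in two kinds of calculation?

N8 of the azide `N#CC[N:8]=[N+:4]=[N-:5]` carries a methylene group that ends in a cyano group, N4 in the middle of the azide chain bears the formal positive charge, and N5 at the far end of the chain bears the formal negative charge. In the alkene `C[C:9]1=[CH:3]C1`, C9 bears a methyl group, C3 bears a hydrogen, and a methylene group bridges the two carbons, so the C3-C9 double bond lies in a three-membered ring. The step drawn here, read from left to right, is a 1,3-dipolar cycloaddition of an azide to an alkene.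

The two end atoms of the azide chain, N8 and N5, are the atoms that take up new partners, and the two carbons of the double bond, C3 and C9, are those partners. N8 bonds to C3, the carbon with the hydrogen, and N5 bonds to C9, the carbon with the methyl group. Two bonds form, N8-C3 and N5-C9. The N8-N4 bond drops to a single bond, and the C3-C9 bond drops to a single bond. The product `C[C@:9]12C[C@H:3]1[N:8](CC#N)[N:4]=[N:5]2` has a new ring of N8, N4, N5, C9 and C3, which shares the C3-C9 bond with the three-membered ring, and it carries no formal charges. N8 now bears C3, N4 and the methylene group with its cyano group. C9 now bears N5 beside its methyl group, and C3 bears N8 beside its hydrogen; both carbons are drawn as stereocentres.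

The geometries come from B3LYP-D3(BJ)/def2-SVP; the barriers, electronic energies in the gas phase, count from the separated molecules. +3.2 kcal/mol: by so much this step's barrier moves from B3LYP-D3(BJ)/def2-SVP, 9.2 kcal/mol, to B3LYP-D3(BJ)/def2-TZVP, 12.4 kcal/mol. That move has a median of +4.2 kcal/mol in its class (443 steps computed alike) and runs from +3.4 kcal/mol to +5.3 kcal/mol in eight of ten: this step lies under the lower end of that span. Add the class's median to a barrier at B3LYP-D3(BJ)/def2-SVP: in eight of ten or more of these steps the sum lay within 1.1 kcal/mol of the barrier at B3LYP-D3(BJ)/def2-TZVP; on a next step of the class allow for as much. For this step the sum is 13.4 kcal/mol and the barrier at B3LYP-D3(BJ)/def2-TZVP 12.4 kcal/mol: 1.0 kcal/mol apart, within the allowance.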